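In `C[C:7]#[N+:1][CH2-:9].[CH2:3]=[O:6]>>C[C:7]1=[N:1][CH2:9][O:6][CH2:3]1`, a methyl group sits on C7 of one reactant, while C9 of that reactant and C3 of the other are methylene carbons. As drawn, from left to right, this step is a 1,3-dipolar cycloaddition of a nitrile ylide to a carbonyl group. The nitrile ylide `[CH2-:9][N+:1]#[C:7]C` is a three-atom chain of C7, N1 and C9, with a triple bond between C7 and N1; N1 bears a positive formal charge and C9 a negative one. The carbonyl partner `[CH2:3]=[O:6]` is formaldehyde, with a double bond between C3 and O6. The product `C[C:7]1=[N:1][CH2:9][O:6][CH2:3]1` is a single neutral molecule containing a five-membered ring with one oxygen and one nitrogen. Two bonds form: C7-C3 joins the methyl-bearing carbon of the ylide to the carbonyl carbon, and C9-O6 joins the methylene end of the ylide to the carbonyl oxygen. As drawn, no bond breaks: C3-O6 drops to a single bond. The triple bond at C7 appears in the product as a carbon-nitrogen double bond, and the formal charges on N1 and C9 are gone. A reaction energy here is the product side's energy less the reactant side's, taken between the separate, relaxed molecules of the two sides; geometries, harmonic frequencies and energies are all computed at B3LYP-D3(BJ)/def2-SVP in the gas phase; throughout this class two molecules become one. This step has an electronic reaction energy of -61.4 kcal/mol; with zero-point energy it stands at -54.7 kcal/mol: a correction of +6.7 kcal/mol. Zero-point energy is what vibrations hold even at absolute zero; two molecules end as one, so free motion has turned into further vibrations, and the product side holds more zero-point energy. Across all classes, over 22,029 computed steps in which two molecules become one (none larger than 28 non-hydrogen atoms), the corrections have their median at +4.5 kcal/mol; +3.4 kcal/mol to +5.6 kcal/mol holds four in five; where no class is known, add 4.5 kcal/mol to the electronic reaction energy and keep a margin of 1.1 kcal/mol. That count is mostly of cycloadditions, though, and a whole class of any kind can lie outside its margin. Set apart as this class, 51 counted steps show a median correction of +6.0 kcal/mol, with +5.6 kcal/mol to +6.6 kcal/mol for four in five; this step lies over that range. Knowing the class sharpens the estimate: add 6.0 kcal/mol to the electronic reaction energy of a further step to reach the one with zero-point energy, margin 0.6 kcal/mol, as far as that range reaches from the median; a margin here is on the correction alone, not on the reaction energy's own accuracy. The coarser rule, worked on this step, gives -56.9 kcal/mol where the calculation has -54.7 kcal/mol: 2.2 kcal/mol apart, outside the coarser rule's margin of 1.1 kcal/mol. Worked with the class's median, -61.4 kcal/mol plus 6.0 kcal/mol comes to -55.4 kcal/mol, 0.7 kcal/mol from the computed -54.7 kcal/mol, outside the class's margin of 0.6 kcal/mol; of the two the class's rule lands nearer.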